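In which ring of atoms do the bonds change in the step `C=[C:7]1C[C:9](C)=[C:5](N)[O:2]1>>C=[C:7]1C[C:9]1(C)[C:5](N)=[O:2]`, and what does that step build? The bonds that change in this step: a carbon-carbon bond forms, a carbon-oxygen bond breaks, a carbon-oxygen single bond becomes a double bond and a carbon-carbon double bond becomes a single bond; the members of its class, steps that start from one molecule, drawn from a public data set and recomputed here, share this pattern. For the class it counts which bonds change and which of them share an atom, nothing else in the molecule; no member has more than 10 non-hydrogen atoms. The answer starts at the reacting atoms C7, O2, C5 and C9, which at the saddle point form a ring of four atoms. The reactant is a five-membered ring of one oxygen and four carbons: O2 is joined to C7 and C5, C5 is double-bonded to C9, and a methylene carbon links C9 to C7. Each reacting carbon bears one group outside that ring: C7 carries a methylene end through an exocyclic double bond, C9 a methyl group, and C5 an amino group. The new bond C7-C9 forms across the ring methylene carbon, and C7-O2 breaks. C5-O2 rises to a double bond and C5-C9 drops to a single bond. New in the product is a three-membered carbon ring of C7, C9 and that methylene carbon, with C7 free of oxygen and C9 bearing the methyl group and C5; C5 is now the carbon of a primary amide group, with O2 as its carbonyl oxygen. B3LYP-D3(BJ)/def2-SVP, gas phase, for energies, geometries and harmonic frequencies alike; in this class one molecule passes through the saddle point, and both barriers count from the minimum at the reactant end of the path. Vibrations keep half a quantum each even at absolute zero: the zero-point energy; its change on the way to the saddle point goes into the barrier. This step's barrier: 59.5 kcal/mol in electronic energy, 56.6 kcal/mol with zero-point energy; the correction is -2.9 kcal/mol. The class is counted over 79 steps: their median correction is -2.3 kcal/mol, and four in five of them fall between -3.1 kcal/mol and -1.4 kcal/mol; the step told here lies inside that range. An estimate for a further step of the class: its electronic barrier with 2.3 kcal/mol taken off, give or take 0.9 kcal/mol; at least four counted steps in five bear that out. Applied here the rule yields 57.2 kcal/mol, the calculation 56.6 kcal/mol; that leaves 0.6 kcal/mol, which is inside the margin.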